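In `Br[c:4]1o[cH:1][cH:5][cH:6]1` bromine sits on C4, hydrogen sits on C1, and the ring oxygen bridges the two. In `c1coc(C[CH:3]=[O:8])c1` C3 is the aldehyde carbon: it carries O8, a hydrogen and a methylene group, and that methylene carries a furan ring, the group that names the 2-furyl member.

What happens to these atoms? The reaction as drawn is `Br[c:4]1o[cH:1][cH:5][cH:6]1.c1coc(C[CH:3]=[O:8])c1>>Br[C@@:4]12O[C@@H:1]([CH:5]=[CH:6]1)[C@H:3](Cc1ccco1)[O:8]2`. Two bonds form, C1-C3 and C4-O8. C3-O8 drops to a single bond, and C5-C6 rises to a double bond. The bromine stays on C4 in the product.

What is changed? The 3-furyl member uses `c1cc(C[CH:3]=[O:8])co1`, the same aldehyde with the furan ring joined to the methylene at another ring carbon. The other molecule stays as it was. The change stands on the pendant ring, one saturated carbon away from C3, and on no reacting atom.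

What should that do to the barrier? The forecaster reasoned that the methylene would keep the pendant ring out of conjugation with the carbonyl. It reasoned that the ring's influence on C3 and O8 would be weak and nearly alike in the two members. The forecaster expected the two isomers to fill similar space around the reacting atoms. The forecaster concluded that the two barriers would be essentially indistinguishable, with any edge going to the 2-furyl member.

The level is ωB97M-V/def2-TZVP//B3LYP-D3(BJ)/def2-SVP in the gas phase, the energies are given in electronic energy and a barrier is counted from the separated molecules, unless something else is named. The blind forecast that the two barriers would come out about the same does not hold: the barrier in electronic energy above the separated molecules at ωB97M-V/def2-TZVP//B3LYP-D3(BJ)/def2-SVP in the gas phase for the 2-furyl member, 22.8 kcal/mol, is lower than that for the 3-furyl member, 24.8 kcal/mol. On size, the blind forecast of 0.4 kcal/mol for the gap between the two barriers in electronic energy above the separated molecules at ωB97M-V/def2-TZVP//B3LYP-D3(BJ)/def2-SVP in the gas phase came out 1.6 kcal/mol too small. Read from one member to the other, the barrier in electronic energy above the separated molecules at ωB97M-V/def2-TZVP//B3LYP-D3(BJ)/def2-SVP in the gas phase of the 3-furyl member lies 2.0 kcal/mol above that of the 2-furyl member.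

What do the two transition states look like? In both members the reacting atoms form a ring of six atoms, and the transition state is exo. Charges are IAO charges and bond orders are Wiberg bond orders in the IAO basis, at B3LYP-D3(BJ)/def2-SVP. The question goes to C1-C3, the new bond at the carbon next to the methylene, and then to C4-O8, along with the charges on the four atoms that carry them. The two members are about the same in the C1-C3 distance, the C4-O8 distance, the charge on C1, the charge on C4, the charge on C3 and the charge on O8, all at the transition state.

How evenly do the two new bonds form? At the transition state of the 2-furyl member, C1-C3 is further along than C4-O8, and C1-C3 is further along than C4-O8 at the transition state of the 3-furyl member. As for the place of the saddle point along the path, the transition state is central in both members.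

Where does the step end? The reaction energy in electronic energy between the separate, relaxed molecules of the two sides at ωB97M-V/def2-TZVP//B3LYP-D3(BJ)/def2-SVP in the gas phase for the 2-furyl member, -3.1 kcal/mol, is lower than that for the 3-furyl member, -2.0 kcal/mol.

One question remains: what do the barriers look like at the level used for the geometries? The barrier in electronic energy above the separated molecules at B3LYP-D3(BJ)/def2-SVP in the gas phase for the 2-furyl member, 21.1 kcal/mol, is lower than that for the 3-furyl member, 22.9 kcal/mol.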